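`Cl/[CH:4]=[CH:6]\[CH:2]=[CH2:9].N#C/[CH:5]=[CH:3]/Cl`

A chlorine on C4, a chlorine on C3, a cyano group on C5, plain hydrogens on C6, C2 and C9: that is what the drawing puts at the reacting atoms of `Cl/[CH:4]=[CH:6]\[CH:2]=[CH2:9].N#C/[CH:5]=[CH:3]/Cl>>N#C[C@H:5]1[C@@H:4](Cl)[CH:6]=[CH:2][CH2:9][C@@H:3]1Cl`. The step drawn here, read from left to right, is a Diels-Alder reaction.

The left molecule is the diene, a chain of four carbons with double bonds C4-C6 and C2-C9 joined through the single bond C2-C6. C4 is its chlorine-bearing end, and C9 is a methylene end with two hydrogens. As drawn, the chlorine on C4 stands cis to C2 across the C4-C6 double bond. The right molecule is the dienophile, a two-carbon alkene with the double bond C3-C5. Each of its carbons bears one hydrogen and one group, chlorine on C3 and cyano on C5, and the two groups are trans across that bond.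

The labels fix the pairing of the ends: the methylene end C9 bonds to the chlorine-bearing C3, and the chlorine-bearing C4 bonds to the cyano-bearing C5. Two bonds form, C9-C3 and C4-C5. C2-C6 rises to a double bond. C9-C2 drops to a single bond. C6-C4 drops to a single bond. C3-C5 drops to a single bond. No bond breaks. The transition state is exo, and at the saddle point the reacting atoms form a ring of six atoms.

New in the product is a six-membered carbon ring; C5 and its cyano group stand between C4 and C3, which each keep a chlorine.

Electronic energies in the gas phase, barriers from the separated molecules; both levels on geometries from B3LYP-D3(BJ)/def2-SVP. The barrier of this step: 27.6 kcal/mol at M06-2X/def2-TZVP; 28.5 kcal/mol at ωB97M-V/def2-TZVP; the move, +0.9 kcal/mol. The 3,831 steps of its class computed alike show +0.7 kcal/mol in the median for that change, eight of ten between -0.2 kcal/mol and +1.2 kcal/mol: this step lies inside that span. A next step of this class computed alike: its barrier at M06-2X/def2-TZVP plus the class's median, give or take 0.9 kcal/mol, is what to expect at ωB97M-V/def2-TZVP: it held in eight of ten or more of these steps. This step's own sum, 28.3 kcal/mol, misses its barrier at ωB97M-V/def2-TZVP by 0.2 kcal/mol: within the allowance.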